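`O=S(=O)(c1ccccc1)[CH:6]=[N+:4]=[N-:3].C[C:8]#[CH:1]>>C[C:8]1=[CH:1][C@@H:6](S(=O)(=O)c2ccccc2)[N:4]=[N:3]1`

`O=S(=O)(c1ccccc1)[CH:6]=[N+:4]=[N-:3].CO[C:8]#[CH:1]>>CO[C:8]1=[CH:1][C@H:6](S(=O)(=O)c2ccccc2)[N:4]=[N:3]1`

Taken from left to right as drawn, the one reaction is a 1,3-dipolar cycloaddition of a diazo compound to an alkyne and so is the other.

One group changes: the methyl member has a methyl group on C8, and the methoxy member has a methoxy group there. On the left-hand side of either member stands the diazo compound. Its C6 holds one hydrogen and the phenylsulfonyl group and is double-bonded to N4, and N4 is double-bonded to N3. N4 has the formal plus charge, N3 the formal minus. Beside it stands the alkyne, with C1 as its terminal carbon, triple-bonded to C8.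

The right-hand side of either member is one molecule, with a ring of five atoms running C6, C1, C8, N3, N4 and back to C6. The formal charges are gone. The same two bonds are new in both members: C6-C1 forms and N3-C8 forms. No connection between atoms is gone. C6-N4 drops to a single bond, and C1-C8 drops to a double bond.

The changed group sits directly on an atom whose bonds change, on both sides. On the left-hand side, C8 is an alkyne carbon; on the right-hand side, it is a ring carbon bonded to N3 and C1. In the methoxy member, oxygen is the atom attached to C8, and the methyl carbon of that group lies one atom further off.

Reactants and products keep their gas-phase structures, and the solvent model is applied to these in a single-point calculation; lower means further towards the negative; at 1.0 kcal/mol or less apart, two reaction energies are too close to call; neither the kind of energy nor the level changes: each number is an electronic reaction energy at B3LYP-D3(BJ)/def2-SVP; for both members the reaction energy is taken between the separate, relaxed molecules of the two sides, right-hand side less left-hand side.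

The methyl member's reaction energy in the gas phase amounts to -57.2 kcal/mol, the methoxy member's to -67.3 kcal/mol; the methoxy member's reaction energy is the lower of the two, by 10.1 kcal/mol.

Taken in a conductor-like polarizable continuum model of toluene, the reaction energy is -57.0 kcal/mol in the methyl member's case and -66.4 kcal/mol in the methoxy member's; the methoxy member's reaction energy is the lower of the two, by 9.4 kcal/mol.

Run the methoxy member's reaction forwards and the methyl member's backwards, on paper: the energy of that exchange is the methoxy member's reaction energy less the methyl member's.

On going from the gas phase to the conductor-like model of toluene the reaction energy of the methyl member shifts by +0.2 kcal/mol, the one of the methoxy member by +0.9 kcal/mol; that takes the difference from -10.1 kcal/mol to -9.4 kcal/mol: a change of 0.7 kcal/mol.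

The count for this class covers 329 pairs built from 315 reactions: the median sizes are 0.5 kcal/mol for the shift of a reaction energy and 0.3 kcal/mol for the change of a difference; in eight pairs out of ten the change stays at 0.8 kcal/mol or less; for the 261 pairs that can be ranked in the gas phase, the ranking in the conductor-like model of toluene is the same in 241, reversed in none and too close to call in 20; this pair was itself counted.

For one more pair from the class, estimate the difference in the conductor-like model of toluene by the one in the gas phase; eight times out of ten the two lie within 0.8 kcal/mol; the lower member stays the lower in 241 of 261 pairs that can be ranked; one reaction energy alone shifts by 0.5 kcal/mol in the median, more than the 0.3 kcal/mol of a difference but short of double; agreement between the two settings is counted; the accuracy of the continuum model is a separate matter.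

In this pair the difference changes by 0.7 kcal/mol, within the rule's 0.8 kcal/mol; and the methoxy member keeps the lower reaction energy from the gas phase to the conductor-like model of toluene.

How often such an estimate holds was counted on some computed cases of the class; for further cases it may hold less often.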